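`CN1[CH2:6][C:7](c2ccc([N+](=O)[O-])cc2)=[C:2](C)[CH2:3]1>>Cn1[cH:6][c:7](-c2ccc([N+](=O)[O-])cc2)[c:2](C)[cH:3]1.[H][H]`

`CN1[CH2:6][C:7](C(F)(F)F)=[C:2](C)[CH2:3]1>>Cn1[cH:6][c:7](C(F)(F)F)[c:2](C)[cH:3]1.[H][H]`

One class holds both reactions shown: taken from left to right as drawn, either one is a loss of dihydrogen from a five-membered ring (a 1,4-elimination across the ring).

In the 4-nitrophenyl member and the trifluoromethyl member alike, the left-hand side is one molecule: a five-membered ring of one nitrogen and four carbons, in which the nitrogen bears a methyl group and stands between the two methylene carbons C6 and C3, and in which C7 and C2 are joined by a double bond. H6 is one of the two hydrogens on C6, and H3 is one of the two on C3. The right-hand side is two molecules: dihydrogen and a ring with one hydrogen left on each of C6 and C3. One bond is new, H6-H3, between the two named hydrogens. Two bonds are gone, H6-C6 and C3-H3. Within the ring, C6-C7 and C2-C3 gain double-bond character, and C7-C2 drops to a single bond. The one group that is changed stands on C7 on both sides of each reaction: a 4-nitrophenyl group in the 4-nitrophenyl member, attached through a carbon of its benzene ring, and a trifluoromethyl group in the trifluoromethyl member, attached through its carbon. C7 is itself an atom whose bonds change, as an end of C6-C7 and of C7-C2. C6, which carries H6 on the left-hand side, is the ring neighbour of C7. C3, which carries H3, lies two ring bonds from C7, through C2.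

Reaction energies are ranked with their signs, the more negative being the lower, and not ranked at 1.0 kcal/mol or less apart; a reaction energy is, for both members, the difference between the separate, relaxed molecules of the two sides, left-hand side subtracted from right-hand side; the level B3LYP-D3(BJ)/def2-SVP and electronic energy are common to the four reaction energies; the same structures, those optimised in the gas phase, are used in both media.

In the gas phase the reaction energy of the 4-nitrophenyl member is 5.0 kcal/mol and that of the trifluoromethyl member 3.7 kcal/mol: a difference of 1.3 kcal/mol, and the trifluoromethyl member lies lower.

In a conductor-like polarizable continuum model of acetonitrile the 4-nitrophenyl member shows a reaction energy of 3.1 kcal/mol, the trifluoromethyl member one of 1.6 kcal/mol: the trifluoromethyl member is lower in reaction energy by 1.5 kcal/mol.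

On paper, the trifluoromethyl member's reaction forwards and the 4-nitrophenyl member's backwards add up to an exchange, whose energy is the trifluoromethyl member's reaction energy less the 4-nitrophenyl member's.

The 4-nitrophenyl member's reaction energy shifts by -1.9 kcal/mol between the gas phase and the conductor-like model of acetonitrile; the trifluoromethyl member's shifts by -2.1 kcal/mol: the difference goes from -1.3 kcal/mol to -1.5 kcal/mol, a change of 0.2 kcal/mol.

From 215 reactions of this class 247 pairs were formed and counted: 0.2 kcal/mol is the median size of a difference's change, 1.1 kcal/mol that of a reaction energy's shift; in eight pairs out of ten the change is 0.4 kcal/mol or less; of 97 pairs with a lower member in the gas phase, that member is still the lower in the conductor-like model of acetonitrile in 90, the other one in none, and the call is too close in 7; the pairs counted for the class include this pair.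

If a further pair from the class is to be judged, no correction is applied: the difference in the gas phase is taken over in the conductor-like model of acetonitrile, and eight times out of ten that misses by 0.4 kcal/mol or less; the ranking is kept in 90 of 97 ranked pairs; a difference changes by 0.2 kcal/mol in the median, a reaction energy on its own shifts by 1.1 kcal/mol: at least twice as much; the 0.4 kcal/mol reflects how the differences scatter, not how accurate the continuum model is.

For this pair the rule is off by 0.2 kcal/mol, a miss within the 0.4 kcal/mol that covers eight pairs in ten; the ranking is the same both times: the trifluoromethyl member lies lower in the gas phase and in the conductor-like model of acetonitrile.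

How often such an estimate holds was counted on some computed cases of the class; for further cases it may hold less often.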